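The question is how far the barrier of one step differs from level to level of theory.

In `C[Si](C)(C)c1cccc(-[c:9]2[n:4][s:1][c:5](=O)[o:6]2)c1>>C[Si](C)(C)c1cccc([C:9]#[N+:4][S-:1])c1.O=[C:5]=[O:6]`, two bonds have to break, C9-O6 and S1-C5. Both belong to a five-membered ring, which runs through C9, N4, S1, C5 and O6 and closes back on C9. C5 carries a carbonyl oxygen outside the ring, and C9 carries an aryl ring with a trimethylsilyl group in the meta position. With those two bonds broken, C5 and O6 leave with the carbonyl oxygen as carbon dioxide. On the right of the arrow, C9-N4 is drawn as a triple bond and C5-O6 as a double bond. What stays on the aryl ring is a chain of C9, N4 and S1, with a formal positive charge on N4 and a formal negative charge on S1.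

The step drawn here, read from left to right, is a loss of carbon dioxide from a 1,3,4-oxathiazol-2-one to a nitrile sulfide.

How high does the saddle point of this step lie? How much does that number change with the level, and in which direction? The saddle point and the minima on both sides were optimised at B3LYP-D3(BJ)/def2-SVP, and B3LYP-D3(BJ)/def2-TZVP and ωB97X-D/def2-TZVP are single points on those geometries. For the energies, the level is B3LYP-D3(BJ)/def2-SVP in the gas phase and the energies are given in electronic energy, unless something else is named; a barrier is counted from the reactant at its lowest located minimum.

The first single-point level differs from the geometry's own level in basis set alone. In electronic energy in the gas phase, the change from B3LYP-D3(BJ)/def2-SVP to B3LYP-D3(BJ)/def2-TZVP//B3LYP-D3(BJ)/def2-SVP moves the barrier, counted from the reactant at its lowest located minimum, by 0.6 kcal/mol, which counts as about the same.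

The second single-point level differs from the geometry's own level in functional and in basis set. In electronic energy in the gas phase, the change from B3LYP-D3(BJ)/def2-SVP to ωB97X-D/def2-TZVP//B3LYP-D3(BJ)/def2-SVP raises the barrier, counted from the reactant at its lowest located minimum, by 6.8 kcal/mol.

What are the barriers themselves? The barrier in electronic energy above the reactant at its lowest located minimum in the gas phase, always with the saddle point and the minima on both sides as optimised at B3LYP-D3(BJ)/def2-SVP, comes to 33.4 kcal/mol at B3LYP-D3(BJ)/def2-SVP, 32.8 kcal/mol at B3LYP-D3(BJ)/def2-TZVP and 40.2 kcal/mol at ωB97X-D/def2-TZVP.

The reactant stands on one side, the nitrile sulfide and carbon dioxide on the other: what energy lies between them? The calculation finds a reaction energy of 14.5 kcal/mol in electronic energy between the separate, relaxed molecules of the two sides at B3LYP-D3(BJ)/def2-SVP in the gas phase. Next stands a reaction energy of 11.4 kcal/mol in electronic energy between the separate, relaxed molecules of the two sides at B3LYP-D3(BJ)/def2-TZVP//B3LYP-D3(BJ)/def2-SVP in the gas phase. The third value is a reaction energy of 16.6 kcal/mol in electronic energy between the separate, relaxed molecules of the two sides at ωB97X-D/def2-TZVP//B3LYP-D3(BJ)/def2-SVP in the gas phase.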